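Question: how does `CCCC(O)(O)N=O` break up into `C=C(O)O` and `CCN=O`, in what sequence do its bonds change, where does the transition state lie, and how high is the barrier?

Start from the structure as drawn, `C[CH2:7][CH2:3][C:9](O)(O)[N:1]=O`. C9 carries two hydroxyl groups, the nitroso nitrogen N1 and the methylene carbon C3. C3 is joined to a second methylene carbon, C7, which bears the terminal methyl group. N1 is doubly bonded to its oxygen. To reach the products, C7-N1 forms, C3-C7 breaks and C9-N1 breaks, while C9-C3 rises to a double bond. The reacting atoms N1, C9, C3 and C7 make a ring of four atoms at the transition state. The ethyl group ends up on nitrogen, and C9 keeps both hydroxyl groups in the alkene fragment.

What would one expect from these structures alone? The forecaster reasoned that the two hydroxyl groups on C9 weaken the bond to nitrogen, since their lone pairs should stabilize the carbon left behind. It therefore expected C9-N1 to stretch while C7 was still attached to C3. The forecaster pictured the freed nitrogen then reaching for C7 as C3-C7 gave way, so that a loosening stage would be followed by a stage of migration and cleavage over one saddle. The forecaster judged that both fragments must be reorganized and that reactant and products should not differ greatly in stability, so the saddle should sit midway. The forecaster argued that a four-center alkyl shift gives the migrating carbon no smooth way of staying bonded, so the barrier should exceed ordinary pericyclic values.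

Now follow the path. Two conventions come first: bond orders are Wiberg bond orders in the IAO basis, and what follows is electronic energy at B3LYP-D3(BJ)/def2-SVP in the gas phase wherever nothing else is named, with each barrier counted from the minimum at the reactant end of the path.

At the reactant end, look at how the four ring atoms stand and what the energy is: 1% into the stretch of the path in which the bonds change, the electronic energy at B3LYP-D3(BJ)/def2-SVP in the gas phase stands at 31.0 kcal/mol above the minimum at the reactant end of the path; C7-N1 is 2.29 Å long (bond order 0.06), C3-C7 is 1.80 Å long (0.91), C9-N1 is 1.55 Å long (0.84).

Where along this stretch does the top lie? The calculation answers that the transition state comes at 37% of the stretch of the path in which the bonds change. On the position: the blind forecast that the transition state would be central holds: judged by how far the bond changes have come, the transition state is central.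

The next thing to look at is each bond in turn, through the point where its change is at its middle. For the carbon-carbon bond that opens, C3-C7 reaches half of its change at 30% of the stretch of the path in which the bonds change. For the new bond to nitrogen, C7-N1 reaches half of its change at 38% of that stretch. For the bond from the dihydroxy carbon to nitrogen, C9-N1 reaches half of its change at 58% of that stretch. On the sequence: the blind forecast that C9-N1 would change before C3-C7 along the path does not hold: along the path C3-C7 changes before C9-N1. On the shape of the path: the forecast that the path would run in two stages does not hold: along the path the bonds change in one stage.

Beyond the top, look at what still ties nitrogen to C9 and how the ethyl carbon sits on nitrogen: 76% into the stretch of the path in which the bonds change, the electronic energy at B3LYP-D3(BJ)/def2-SVP in the gas phase stands at 38.2 kcal/mol above the minimum at the reactant end of the path; C7-N1 is 1.57 Å long (bond order 0.91), C3-C7 is 2.64 Å long (0.02), C9-N1 is 2.04 Å long (0.23).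

There remains the height of the climb. The calculation gives a barrier of 64.4 kcal/mol in electronic energy above the minimum at the reactant end of the path at B3LYP-D3(BJ)/def2-SVP in the gas phase. A single-point energy on the same geometries gives a barrier of 72.8 kcal/mol in electronic energy above the minimum at the reactant end of the path at ωB97M-V/def2-TZVP//B3LYP-D3(BJ)/def2-SVP in the gas phase. On the barrier height: the blind forecast of 58.0 kcal/mol for the barrier in electronic energy above the minimum at the reactant end of the path at B3LYP-D3(BJ)/def2-SVP in the gas phase was 6.4 kcal/mol too low.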